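`CO[C:4]1=[CH:5][CH:8]=[CH:6][C@@H:9]1[SiH3:1]>>CO[C:4]1([SiH3:1])[CH:5]=[CH:8][CH:6]=[CH:9]1`

`COC(=O)O[C:4]1=[CH:5][CH:8]=[CH:6][C@H:9]1[SiH3:1]>>COC(=O)O[C:4]1([SiH3:1])[CH:5]=[CH:8][CH:6]=[CH:9]1`

Each of the two reactions drawn here, read from left to right, is a [1,5]-sigmatropic shift of a silyl group around a cyclopentadiene ring.

One change separates the two structures: the oxygen on C4 carries a methyl group in the methoxy member and a methoxycarbonyl group in the methoxycarbonyloxy member. The rest of the drawing is identical except for the configuration at C9 (which is arbitrary, as a reactant and its mirror image have the same barrier), so the atom labels serve for both. Each reactant is a cyclopentadiene, a five-membered carbon ring. Going round it: C4, C5, C8, C6, C9, and back to C4, which makes C4 and C9 ring neighbours. C9 is the saturated ring carbon, holding the silyl group through Si1 and one hydrogen. Double bonds are drawn at C4-C5 and C8-C6. In both members Si1-C9 breaks and Si1-C4 forms, so the silyl group passes from C9 to C4. The ring bonds rearrange with it: C4-C5 drops to a single bond, as does C8-C6, while C5-C8 rises to a double bond, as does C9-C6. The changed group stands on C4, the atom that gains the new bond to silicon, and right next to C9, the atom that loses its bond to silicon. Each product is again a cyclopentadiene, now with C4 as the saturated ring carbon, bearing the silyl group and the oxygen substituent on that one atom.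

A gap is called only where it is larger than 1.0 kcal/mol; the numbers compared are electronic energies at B3LYP-D3(BJ)/def2-SVP; the energies in both media rest on the geometries optimised in the gas phase; the two barriers have the same kind of zero: the reactant at its lowest located minimum.

In the gas phase one finds a barrier of 20.9 kcal/mol for the methoxy member and of 16.5 kcal/mol for the methoxycarbonyloxy member, a gap of 4.4 kcal/mol with the methoxycarbonyloxy member as the lower.

In a conductor-like polarizable continuum model of acetonitrile the barrier is 20.9 kcal/mol for the methoxy member and 16.5 kcal/mol for the methoxycarbonyloxy member: the two lie 4.4 kcal/mol apart, and the methoxycarbonyloxy member has the lower barrier.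

Set against the gas phase, the conductor-like model of acetonitrile moves the methoxy member's barrier by 0.0 kcal/mol and the methoxycarbonyloxy member's by 0.0 kcal/mol; the gap, the methoxycarbonyloxy member's barrier less the methoxy member's, stays at -4.4 kcal/mol: unchanged to the tenth.

Over 132 counted pairs, made of 107 reactions of this class, the sizes of the moves have these medians: 0.1 kcal/mol for a barrier, 0.2 kcal/mol for a gap; for eight of ten gaps the move is 0.5 kcal/mol or less; the order that is called in the gas phase, in 98 pairs, stands in the conductor-like model of acetonitrile in 95, is turned round in none and is too close to call in 3; the count takes in this pair too.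

If a further pair of this class is in question, the gap in the gas phase stands for the gap in the conductor-like model of acetonitrile, give or take 0.5 kcal/mol in eight cases of ten; a single barrier moves no further here than a gap: 0.1 kcal/mol in the median against 0.2 kcal/mol; these numbers are on the change of medium alone, not on how true the continuum model is.

This pair's own move of the gap, 0.0 kcal/mol, lies within the 0.5 kcal/mol that covers eight cases of ten; the pair's order holds: the methoxycarbonyloxy member has the lower barrier in the gas phase and in the conductor-like model of acetonitrile.

How often such an estimate holds was counted on some computed cases of the class; for further cases it may hold less often.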